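`CO[C:7]1=[N:2][C@H:6](C2OCCO2)[CH2:8]1>>CO[C:7](/[N:2]=[CH:6]/C1OCCO1)=[CH2:8]`

`CO[C:7]1=[N:2][C@@H:6](C)[CH2:8]1>>CO[C:7](/[N:2]=[CH:6]/C)=[CH2:8]`

The two reactions shown share their class: either one, taken from left to right as drawn, is a four-electron ring opening of a 1-azetine.

Single change between the two: C6 carries a 1,3-dioxolan-2-yl group in the 1,3-dioxolan-2-yl member and a methyl group in the methyl member. Left-hand side, both members: a four-membered ring of N2, C6, C8 and C7, with a double bond at C7-N2, a methoxy group on C7, one hydrogen on C6, and C8 as the ring methylene. Right-hand side, both members: an open chain running from a methylene end at C8 through C7 and N2 to C6. Bond changes, told once for both: C8-C6 breaks, and that opens the ring. C8-C7 rises to a double bond, N2-C6 rises to a double bond, and C7-N2 drops to a single bond. Where the group sits: directly on C6 on both sides, so on an atom whose bonds change. On the left, C6 is a ring atom bonded to N2 and C8; on the right, it is bonded to N2 alone within the chain. In the 1,3-dioxolan-2-yl member, the group is a five-membered ring with two oxygens, joined to C6 through the carbon between them.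

Which member has the lower, that is the more negative, reaction energy is said only for differences above 1.0 kcal/mol; a reaction energy is, for both members, the difference between the reactant and the product, each at its lowest located minimum, left-hand side subtracted from right-hand side; the structures of reactants and products were optimised once, at B3LYP-D3(BJ)/def2-SVP, and both levels use them; what is compared throughout is the electronic reaction energy in the gas phase.

At M06-2X/def2-TZVP the 1,3-dioxolan-2-yl member shows a reaction energy of 7.0 kcal/mol, the methyl member one of 1.7 kcal/mol: the methyl member is lower in reaction energy by 5.3 kcal/mol.

For the reaction energy at ωB97M-V/def2-TZVP the calculation returns 9.1 kcal/mol for the 1,3-dioxolan-2-yl member and 3.8 kcal/mol for the methyl member: a difference of 5.3 kcal/mol, and the methyl member lies lower.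

On paper, the methyl member's reaction forwards and the 1,3-dioxolan-2-yl member's backwards add up to an exchange, whose energy is the methyl member's reaction energy less the 1,3-dioxolan-2-yl member's.

From M06-2X/def2-TZVP to ωB97M-V/def2-TZVP, +2.1 kcal/mol is the shift of the 1,3-dioxolan-2-yl member's reaction energy and +2.1 kcal/mol that of the methyl member's: the difference stays at -5.3 kcal/mol, the same to the tenth.

For this class the count runs over 399 pairs, which draw on 336 reactions: the median shift of a reaction energy is 2.1 kcal/mol in size, the median change of a difference 0.2 kcal/mol; eight in ten differences change by 0.6 kcal/mol or less; ranking is possible at M06-2X/def2-TZVP for 296 pairs: at ωB97M-V/def2-TZVP the ranking comes out the same in 273, opposite in none, too close to call in 23; that count includes this pair.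

Given a further pair from this class, take the difference as it stands at M06-2X/def2-TZVP and use that value at ωB97M-V/def2-TZVP: eight pairs out of ten stay within 0.6 kcal/mol; in 273 of the 296 ranked pairs the lower member stays the same; one reaction energy alone shifts by 2.1 kcal/mol in the median, at least double the 0.2 kcal/mol of a difference; the counts compare one setting with the other and give no verdict on either level.

In this pair the difference is the same to the tenth at both settings, within the rule's 0.6 kcal/mol; the ranking is the same both times: the methyl member lies lower at M06-2X/def2-TZVP and at ωB97M-V/def2-TZVP.

How often such an estimate holds was counted on some computed cases of the class; for further cases it may hold less often.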